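How high is the barrier when an amide turns about its axis? Begin with the drawings, and read each one outward from that axis. Each shows a rotation around the bond from carbon to nitrogen of an N-aryl amide. You will meet the same linkage three times: a carbonyl carbon, then a nitrogen carrying one hydrogen, then a ring on that nitrogen. The neural network potential OrbMol v2 yielded both geometries and energies.

Take compound P, `[O:4]=[C:3]([NH:2][c:5]1ncn2cc(nc2c1)-c1ccc(F)c(c1)F)[c:1]1cc(nn1C)C(C)(C)C`. On C3 you find O4 and C1, a carbon of a five-membered ring with two adjacent nitrogens, a methyl group on the nitrogen beside C1 and a tert-butyl group on the far side of the ring. On N2 you find H2 and C5, which belongs to a fused pair of six- and five-membered rings bearing a difluorophenyl group. Before the turn C5 of compound P stands on the side of O4, and after the turn H2 does. C3-N2 of compound P is 1.37 Å before the turn, 1.44 Å at the saddle and 1.38 Å after the turn. C1-C3 of compound P turns as well on the way.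

Now take compound Q, `Clc1c(c(ccc1)[OH:9])[C:12](=[O:8])[NH:10][c:11]1c(cccn1)[N+](=O)[O-]`. C12 holds O8 and a benzene ring whose two flanking positions carry a chlorine and the hydroxyl oxygen O9. N10 holds H10 and C11 of a pyridine ring, with a nitro group on the adjacent carbon. Before the turn H10 of compound Q stands on the side of O8, and after the turn C11 does. C12-N10 of compound Q goes from 1.39 Å before the turn to 1.45 Å in the transition structure and to 1.39 Å after the turn. The contact H10···O9 of compound Q is 3.6 Å before the turn, 2.2 Å at the transition state and 2.7 Å after the turn. N10-C11 of compound Q turns as well on the way.

Finally take compound R, `Cc1cc(cc(C)c1)-n1ncc2c1ccc[c:17]2[NH:14][C:13](=[O:15])[c:18]1c(C)no[n:19]1`. C13 holds O15 and C18, a carbon of a five-membered ring of two nitrogens, one oxygen and two carbons, with N19 beside C18 and a methyl group on the other carbon. N14 holds H14 and C17, on the six-membered half of a fused ring pair whose five-membered half carries a dimethylphenyl group on nitrogen. The side of O15 of compound R is held by C17 before the turn and by H14 after the turn. C13-N14 of compound R reads 1.43 Å in the transition structure, against 1.36 Å before the turn and 1.36 Å after the turn. The contact H14···N19 of compound R is 2.3 Å before the turn, 3.4 Å at the transition state and 3.9 Å after the turn. A turn about C17-N14 of compound R comes with the motion. The group joined through C13-C18 of compound R turns as well.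

With all three drawings read, how do the barriers rank? The scale is gas-phase electronic energy, from the starting form. You start with a climb of 14.3 kcal/mol to the saddle point for compound P. One starting conformer of each molecule was followed. Then you reach a barrier of 9.2 kcal/mol for compound Q. The last drawing gives a 19.7 kcal/mol barrier for compound R. Ranked by rising barrier: compound Q, compound P, compound R.

And where does each step end? Counted from the start, the final form of compound P is 5.5 kcal/mol higher. These molecules differ in more than the groups next to the axis. The step of compound Q ends 2.4 kcal/mol above its start. Each molecule has a single located saddle point here, and others may exist. The second minimum of compound R sits 6.0 kcal/mol above the first. The potential imitates ωB97M-V/def2-TZVPD.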